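Question: for the step `C[C:4](C[C:1](=O)[OH:3])=[C:8](N)N>>C[C@:4]1([C:8](N)(N)[OH:3])C[C:1]1=O`, which bonds change, in what sequence, where does the transition state lie, and how high is the barrier?

Start with the drawn structures. In the reactant `C[C:4](C[C:1](=O)[OH:3])=[C:8](N)N`, C4 bears a methyl group and a methylene group, and that methylene group carries the acid carbon C1. C1 holds a carbonyl oxygen and the hydroxyl oxygen O3. C4 is doubly bonded to C8, and C8 bears two amino groups. In the product `C[C@:4]1([C:8](N)(N)[OH:3])C[C:1]1=O`, C4, the methylene carbon and C1 make up a ring of three atoms, C1 keeps its carbonyl oxygen, and the hydroxyl group sits on C8 beside the two amino groups. Reading one structure against the other, C1-C4 forms, C8-O3 forms, C1-O3 breaks, and C8-C4 drops to a single bond. The reacting atoms C1, C4, C8 and O3 form a ring of four atoms at the transition state.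

What would one expect from the structures alone? The forecaster reasoned that the two amino groups polarize the double bond so that C4 would attack C1. It reasoned that C8 would then become cation-like and would pull the hydroxyl group away from C1. The forecaster therefore expected C1-O3 to stretch before C8-O3 closes. The forecaster pictured a carbon-carbon bonding stage and then a hydroxyl migration stage, that is a path in two stages. The forecaster argued that closing the small ring and giving up the conjugation of both ends should make the step strongly uphill. It expected a late transition state for that reason, and it expected a very high barrier.

Now follow the path. Two conventions come in here: barriers are counted from the minimum at the reactant end of the path; unless something else is named they are given in electronic energy, in the gas phase, at B3LYP-D3(BJ)/def2-SVP, and bond orders are Wiberg bond orders in the IAO basis.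

At the start of the stretch, look at how close C4 stands to C1 and whether O3 still belongs to C1: 1% into the stretch of the path in which the bonds change, the electronic energy at B3LYP-D3(BJ)/def2-SVP in the gas phase stands at 27.7 kcal/mol above the minimum at the reactant end of the path; C1-C4 is 2.09 Å long (bond order 0.14), C8-O3 is 2.54 Å long (0.01), C1-O3 is 1.38 Å long (1.01).

What is the sequence from there? The calculation finds that along the path C1-C4 changes before C1-O3, and along the path C1-C4 changes before C8-O3. On the two bonds to oxygen, the blind forecast that C1-O3 would change before C8-O3 along the path stays open: the calculation does not settle it. On the shape of the path, the forecast that the path would run in two stages does not hold: the path runs in one stage.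

Where does the top lie? According to the calculation, the transition state comes at 59% of the stretch of the path in which the bonds change. On this point, the blind forecast that the transition state would be late holds: judged by how far the bond changes have come, the transition state is late.

How high is it? The calculation gives a barrier of 66.6 kcal/mol in electronic energy above the minimum at the reactant end of the path at B3LYP-D3(BJ)/def2-SVP in the gas phase. With the second functional on the same geometry it gives a barrier of 66.8 kcal/mol in electronic energy above the minimum at the reactant end of the path at ωB97M-V/def2-TZVP//B3LYP-D3(BJ)/def2-SVP in the gas phase. As for the height, the blind forecast of 58.0 kcal/mol for the barrier in electronic energy above the minimum at the reactant end of the path at B3LYP-D3(BJ)/def2-SVP in the gas phase came out 8.6 kcal/mol too low.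

Beyond the top, look at the product end, where the ring bond and the new home of O3 can be read: 99% into the stretch of the path in which the bonds change, the electronic energy at B3LYP-D3(BJ)/def2-SVP in the gas phase stands at 50.1 kcal/mol above the minimum at the reactant end of the path; C1-C4 is 1.48 Å long (bond order 0.92), C8-O3 is 1.50 Å long (0.83), C1-O3 is 2.31 Å long (0.06).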